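In `C/[N:1]=[CH:7]/[CH:3]=[C:4](/C)[O:8][C:5](C)=O>>C[N:1](/[CH:7]=[CH:3]\[C:4](C)=[O:8])[C:5](C)=O` one bond has to be made, N1-C5, and one has to be broken, O8-C5. Both belong to C5, the carbonyl carbon of the acetyl group, so the change amounts to the passage of that group from O8 to N1. In the reactant C5 is part of an ester group, with O8 as its single-bonded oxygen. In the product C5 is part of an amide group, with N1 as its nitrogen. On both sides C5 keeps its methyl group and its carbonyl oxygen, which carries no label, and that carbon-oxygen double bond stands unchanged in the two drawings.

What lies between N1 and O8? A chain of five atoms runs from one to the other: N1, C7, C3, C4, O8. N1 carries a methyl group, C4 carries another, and C7 and C3 each carry one hydrogen; none of these substituents changes its place. In the reactant the chain holds two double bonds, N1-C7 and C3-C4, separated by the single bond C7-C3. In the product the pattern has moved by one position: N1-C7 drops to a single bond, C7-C3 rises to a double bond, C3-C4 drops to a single bond and C4-O8 rises to a double bond. N1 turns from the nitrogen of an imine, with two bonded partners, into a nitrogen with three: the methyl carbon, C7 and C5. O8 turns from a bridge between C4 and C5 into the ketone oxygen on C4, bonded to one atom only. Neither structure carries a formal charge, and reactant and product are isomers. How high is the saddle point between these two structures?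

Energies are electronic, at B3LYP-D3(BJ)/def2-SVP; the barrier is counted from the minimum at the reactant end of the path; each number in a solvent rests on single points at the gas-phase geometries and is set against the gas phase; 0.5 kcal/mol or less counts as about the same. The calculation finds a barrier of 7.6 kcal/mol in the gas phase for this transfer of the acetyl group. In the conductor-like model acetonitrile lowers the barrier by 2.2 kcal/mol and toluene lowers it by 1.2 kcal/mol. In SMD acetonitrile lowers the barrier by 2.3 kcal/mol and toluene lowers it by 1.3 kcal/mol. The conductor-like model and SMD lie within 0.5 kcal/mol of each other in the barrier, for each solvent. Charges are IAO charges. The labelled atoms are the nitrogen N1, the chain carbons C7, C3 and C4, the oxygen O8 and the acetyl carbon C5, and the bonds that change at them are N1-C5, which forms, O8-C5, which breaks, C7-C3 and C4-O8, which rise to double bonds, and N1-C7 and C3-C4, which drop to single bonds. At the transition state the labelled atoms bear about as much charge, signs aside, as at the reactant end of the path. In every 100 steps computed alike whose labelled atoms bear about as much charge, signs aside, at the transition state, acetonitrile in the conductor-like model lowers the barrier in 51, raises it in 16 and leaves it about the same in 33: this step belongs to the 51 with the lower barrier; in SMD acetonitrile lowers this step's barrier.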